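The forecaster's first thought on seeing `C[C@:1]1([CH:8]=O)[CH:6]=[CH:9][CH:3]=[C:2]1F>>C[C:1]1=[CH:6][CH:9]=[CH:3][C@@:2]1(F)[CH:8]=O` was that a formyl group should travel easily around this ring.

The step drawn here, read from left to right, is a [1,5]-sigmatropic shift of an acyl group around a cyclopentadiene ring.

Let us read the board before going further. The ring has five carbons. C1 carries a methyl group and the formyl carbon C8, and its neighbour C2 carries the fluorine. On the left the ring double bonds are C9-C6 and C2-C3. On the right C8 stands on C2 beside the fluorine, and C1 keeps its methyl group. So C8-C2 forms and C8-C1 breaks, while C1-C6 and C3-C9 rise to double bonds and C2-C3 and C9-C6 drop to single bonds.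

The forecaster reasoned that the carbon-oxygen double bond could interact with the ring pi system in a bridged transition state. The forecaster pictured C8 roughly midway between C1 and C2. That stabilization should bring the barrier below what an alkyl or hydrogen shift would need in the same ring. The forecaster thought the methyl group on C1 should slightly weaken C8-C1. Fluorine on C2 should make that carbon more willing to become tetrahedral, and that should favour the forward direction. The step was expected to run somewhat exothermic. Neither effect would be large, so the transition state should stay close to symmetric. Both partial bonds should stretch beyond a normal single bond. A mildly downhill step should leave the breaking bond C8-C1 a little shorter than the forming bond C8-C2. The forecaster concluded that the transition state should be central.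

Now we turn to the calculation, and we begin with the bonds at C8. The path has a single stage. Two reference lengths frame the question: the calculation has C8-C1 at 1.55 Å at the reactant end of the path and C8-C2 at 1.55 Å at the product end of the path. The optimised saddle point has C8-C2 at 1.90 Å at the transition state. The forecast of 2.25 Å for C8-C2 came out 0.35 Å too long. For the other bond to C8, the same structure has C8-C1 at 1.92 Å. The forecast of 2.10 Å for C8-C1 came out 0.18 Å too long. Setting the two against each other, C8-C2 at the transition state, 1.90 Å, and C8-C1, 1.92 Å, are about the same.

Before we go round the ring, a word on terms: by bond order is meant the Wiberg bond order in the IAO basis, by charge the IAO charge, at B3LYP-D3(BJ)/def2-SVP. Around C8 the saddle point shows C8-C2 with a bond order of 0.41 at the transition state and C8-C1 with a bond order of 0.41. Two of the ring bonds appear as C1-C6 with a bond order of 1.28 and C2-C3 with a bond order of 1.28. The two ring bonds at C9 appear as C3-C9 with a bond order of 1.42 and C9-C6 with a bond order of 1.44.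

What about the three carbons at the centre of the action? The calculation assigns a charge of 0.27 e on C8 at the reactant end of the path and a charge of 0.26 e on C8 at the transition state. Beside these stand a charge of -0.04 e on C1 at the reactant end of the path and a charge of -0.01 e on C1 at the transition state. The third atom has a charge of 0.29 e on C2 at the reactant end of the path and a charge of 0.28 e on C2 at the transition state.

Now we ask how far the two bonds at C8 have travelled. C8-C2 stands at 44% of its change in bond order, and C8-C1 stands at 57% of its change in bond order. On average the two forming and breaking bonds stand at 51% of their change in bond order. As for the look of the saddle point, the blind forecast that the transition state would be central holds: the transition state is central.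

That leaves the height of the climb, so we fix our terms for energies. Here the level is ωB97M-V/def2-TZVP//B3LYP-D3(BJ)/def2-SVP in the gas phase, energies are told in electronic energy and a barrier is measured from the minimum at the reactant end of the path, save where something else is named. How far does a continuum medium move the barrier? At B3LYP-D3(BJ)/def2-SVP, in electronic energy, the SMD (solvation model based on density) continuum model of toluene in place of the gas phase moves the barrier, counted from the reactant at its lowest located minimum, by 0.1 kcal/mol: the two values count as about the same. At B3LYP-D3(BJ)/def2-SVP, in electronic energy, the SMD (solvation model based on density) continuum model of acetonitrile in place of the gas phase moves the barrier, counted from the reactant at its lowest located minimum, by 0.3 kcal/mol: the two values count as about the same. For the height itself, one set of structures, the saddle point and the minima on both sides as optimised at B3LYP-D3(BJ)/def2-SVP, gives a barrier in electronic energy above the minimum at the reactant end of the path in the gas phase of 16.6 kcal/mol at B3LYP-D3(BJ)/def2-SVP, 16.5 kcal/mol at B3LYP-D3(BJ)/6-31G(d), 15.9 kcal/mol at M06-2X/6-311+G(d,p), 15.7 kcal/mol at M06-2X/def2-TZVP and 17.2 kcal/mol at ωB97M-V/def2-TZVP. The blind forecast of 21.0 kcal/mol for the barrier in electronic energy above the minimum at the reactant end of the path at ωB97M-V/def2-TZVP//B3LYP-D3(BJ)/def2-SVP in the gas phase came out 3.8 kcal/mol too high.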